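`C[C:8](=O)[O:3][C:9](=O)[C:2](N)=O`

A bridging oxygen, O3, joins two carbonyl carbons in the anhydride on the left of `C[C:8](=O)[O:3][C:9](=O)[C:2](N)=O>>C[C:8](=O)[C:2](N)=O.O=[C:9]=[O:3]`. The steps classed with this one are steps that start from one molecule, taken from two public data sets and computed anew; they share one pattern of bonds with it: a carbon-carbon bond forms, a carbon-carbon bond breaks, a carbon-oxygen bond breaks and a carbon-oxygen single bond becomes a double bond. For the class it counts which bonds change and which of them share an atom, nothing else in the molecule; no member has more than 10 non-hydrogen atoms. C8 is the carbonyl carbon of an acetyl group: it bears a methyl group, a doubly bonded oxygen and O3. C9 bears a doubly bonded oxygen, O3 and C2. C2 is the carbonyl carbon of a primary amide, and its other substituents are an amino group and a doubly bonded oxygen. The anhydride `C[C:8](=O)[O:3][C:9](=O)[C:2](N)=O` gives two molecules in this step. C9-C2 breaks, and C8-C2 forms. C8-O3 breaks, and C9-O3 rises to a double bond. At the saddle point the reacting atoms C8, O3, C9 and C2 form a ring of four atoms. The new C8-C2 bond joins a ketone carbonyl to the amide carbonyl in the alpha-keto amide `C[C:8](=O)[C:2](N)=O`, where C8 now bears the methyl group, its oxygen and C2. C9 now bears two doubly bonded oxygens, O3 among them, and is the carbon of carbon dioxide, `O=C=O`. One level throughout, B3LYP-D3(BJ)/def2-SVP, geometries and harmonic frequencies included; 298.15 K, an ideal gas at 1 atm; in this class one molecule passes through the saddle point; each barrier is taken from the minimum at the reactant end of the path. A Gibbs free energy of activation adds to the electronic barrier the changes in zero-point energy, thermal enthalpy and, times minus the temperature, entropy. This step's barrier goes from 61.4 kcal/mol in electronic energy to 59.0 kcal/mol in free energy: by -2.4 kcal/mol. The entropy term alone comes to -0.1 kcal/mol: a single molecule keeps its translation and nearly all its rotation on the way to the saddle point. Among 101 steps of this class the correction runs from -4.7 kcal/mol to -1.3 kcal/mol in four cases of five, with -2.6 kcal/mol as its median; the step told here lies inside that range. A margin of 2.1 kcal/mol around the electronic barrier less 2.6 kcal/mol took in at least four in five of these steps: keep it for a further step. Tried on this step: 61.4 kcal/mol with 2.6 kcal/mol taken off comes to 58.8 kcal/mol; the calculation gives 59.0 kcal/mol: 0.2 kcal/mol off, inside the margin.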